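The one bond that forms in `CC(C)(C)[C:11](/[CH:3]=[CH:4]\[CH:9]=[CH2:7])=[CH:2]/[CH:5]=[CH2:8]>>CC(C)(C)[C:11]1=[CH:3]/[CH:4]=[CH:9]\[CH2:7][CH2:8]/[CH:5]=[CH:2]\1` is C7-C8. The drawing shows no bond breaking outright. C7 and C8 are the terminal methylene carbons of one chain of eight carbons, in the sequence C7, C9, C4, C3, C11, C2, C5, C8, so this bond joins the chain to itself. The product `CC(C)(C)[C:11]1=[CH:3]/[CH:4]=[CH:9]\[CH2:7][CH2:8]/[CH:5]=[CH:2]\1` carries a ring of eight carbons. As drawn, C7-C9, C4-C3, C11-C2 and C5-C8 each drop to a single bond, while C9-C4, C3-C11 and C2-C5 each rise to a double bond. C11 bears the only substituent, a tert-butyl group; the other chain carbons carry hydrogen alone. As drawn, from left to right, this step is an 8 pi electrocyclic ring closure of an octatetraene. The overall barrier would be counted from the lowest conformer of the tetraene; the reactant end of the computed path is a coiled form of the chain that lies above that conformer, so a height counted from that end is smaller and is not the overall barrier of the reaction.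

Three questions are open at the saddle point. How far apart are the two termini? How far has the new bond come? Does the shift of the double bonds run along the whole chain, or does it stay near the termini? In what follows, charges are IAO charges and bond orders are Wiberg bond orders in the IAO basis, at B3LYP-D3(BJ)/def2-SVP.

The optimised saddle point has C7-C8 measuring 2.30 Å at the transition state, set against C7-C8 measuring 1.53 Å at the product end of the path. The new link stands at C7-C8 with a bond order of 0.32 at the transition state, and C7-C8 has made 32% of its change in bond order. The two outer links of the old framework show C7-C9 with a bond order of 1.53 and C5-C8 with a bond order of 1.53. One link further in stand C9-C4 with a bond order of 1.34 and C2-C5 with a bond order of 1.34. The three inner links carry C4-C3 with a bond order of 1.50, C3-C11 with a bond order of 1.32 and C11-C2 with a bond order of 1.47. The saddle point is early.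

Does either terminus give up charge to the other as the ring closes? One terminus holds -0.28 e on C7 at the reactant end of the path and -0.24 e on C7 at the transition state. The other holds -0.28 e on C8 at the reactant end of the path and -0.25 e on C8 at the transition state.

How high is the climb to this structure, and how much does the answer depend on the functional? As a convention for what comes next, energies are given in free energy (harmonic, 1 M) at ωB97M-V/def2-TZVP//B3LYP-D3(BJ)/def2-SVP in the gas phase and a barrier is counted from the minimum at the reactant end of the path, unless something else is named. In the calculation, keeping the structures of the saddle point and of the minima on both sides as B3LYP-D3(BJ)/def2-SVP gave them, the barrier in free energy (harmonic, 1 M) above the minimum at the reactant end of the path in the gas phase is 9.0 kcal/mol at B3LYP-D3(BJ)/def2-SVP, 8.9 kcal/mol at B3LYP/6-31G(d), 9.9 kcal/mol at B3LYP-D3(BJ)/def2-TZVP, 8.4 kcal/mol at PBE0-D3(BJ)/def2-TZVP and 15.6 kcal/mol at ωB97M-V/def2-TZVP. Does a surrounding continuum shift this height? For the first of the media examined, the barrier, counted from the reactant at its lowest located minimum, moves by 0.4 kcal/mol on the way from the gas phase into the SMD (solvation model based on density) continuum model of acetonitrile, at B3LYP-D3(BJ)/def2-SVP, in electronic energy: the two values count as about the same. For the second, the barrier, counted from the reactant at its lowest located minimum, moves by 0.5 kcal/mol on the way from the gas phase into the SMD (solvation model based on density) continuum model of toluene, at B3LYP-D3(BJ)/def2-SVP, in electronic energy: the two values count as about the same.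

Where, then, does the step end? In the calculation, the ring closure has a reaction energy that comes to -19.2 kcal/mol in free energy (harmonic, 1 M) between the minima at the two ends of the path at ωB97M-V/def2-TZVP//B3LYP-D3(BJ)/def2-SVP in the gas phase.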